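`COC[C:4]([CH-:1][N+:10](C)=[CH2:9])=[C:7](C)[CH3:2]`

C9 is a methylene end, double-bonded to the positively charged N10, which also carries a methyl group. N10 is joined to C1, the carbon with the formal negative charge, and C1 is joined to C4. C4 bears a methoxymethyl group and a double bond to C7. C7 carries two methyl groups, and one of them, C2, holds H2.

The step as drawn runs `COC[C:4]([CH-:1][N+:10](C)=[CH2:9])=[C:7](C)[CH3:2]>>COC/[C:4](=[CH:1]/[N:10](C)[CH3:9])[C:7](C)=[CH2:2]`. The step drawn here, read from left to right, is a [1,6] shift of hydrogen from a methyl group, cis to the dipole on the far carbon of the vinyl group, to the methylene end of a vinyl azomethine ylide, giving an N-methyl-1-aminodiene. H2-C2 breaks, and H2-C9 forms. C2-C7 rises to a double bond, and C4-C1 rises to a double bond. C7-C4 drops to a single bond, and N10-C9 drops to a single bond.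

How high is the saddle point of this hydrogen transfer? Is that height one number, or does it move with the kind of energy and the starting point of the count?

Unless something else is named, barriers are counted from the reactant at its lowest located minimum and given in electronic energy, in the gas phase, at ωB97M-V/def2-TZVP//B3LYP-D3(BJ)/def2-SVP. On this convention, the step has a 7.1 kcal/mol barrier above the reactant at its lowest located minimum, in electronic energy at ωB97M-V/def2-TZVP//B3LYP-D3(BJ)/def2-SVP in the gas phase.

What becomes of that value once the zero-point vibrations enter? The calculation now places a 5.3 kcal/mol barrier above the reactant at its lowest located minimum, in electronic energy with zero-point energy at ωB97M-V/def2-TZVP//B3LYP-D3(BJ)/def2-SVP in the gas phase. Beside this, at B3LYP-D3(BJ)/def2-SVP in the gas phase, electronic energy with zero-point energy in place of electronic energy lowers the barrier, counted from the reactant at its lowest located minimum, by 1.8 kcal/mol.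

Enthalpy is the next kind of energy. The enthalpy of activation is the heat taken up at constant pressure in bringing the reactant to the saddle point. For this hydrogen transfer, the computed value is a 4.6 kcal/mol barrier above the reactant at its lowest located minimum, in enthalpy at ωB97M-V/def2-TZVP//B3LYP-D3(BJ)/def2-SVP in the gas phase. Beside this, at B3LYP-D3(BJ)/def2-SVP in the gas phase, enthalpy in place of electronic energy lowers the barrier, counted from the reactant at its lowest located minimum, by 2.5 kcal/mol.

And free energy? The harmonic treatment yields a 6.2 kcal/mol barrier above the reactant at its lowest located minimum, in free energy (harmonic, 1 atm) at ωB97M-V/def2-TZVP//B3LYP-D3(BJ)/def2-SVP in the gas phase. Beside this, at B3LYP-D3(BJ)/def2-SVP in the gas phase, free energy (harmonic, 1 atm) in place of electronic energy moves the barrier, counted from the reactant at its lowest located minimum, by 0.9 kcal/mol: the two values count as about the same.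

Does the treatment of the low modes move the free energy? The step now shows a 6.0 kcal/mol barrier above the reactant at its lowest located minimum, in free energy (low modes after Grimme, 1 atm) at ωB97M-V/def2-TZVP//B3LYP-D3(BJ)/def2-SVP in the gas phase.

What happens when the standard state changes? With the Grimme treatment, the transfer has a 6.0 kcal/mol barrier above the reactant at its lowest located minimum, in free energy (low modes after Grimme, 1 M) at ωB97M-V/def2-TZVP//B3LYP-D3(BJ)/def2-SVP in the gas phase. With the harmonic treatment, the calculation returns a 6.2 kcal/mol barrier above the reactant at its lowest located minimum, in free energy (harmonic, 1 M) at ωB97M-V/def2-TZVP//B3LYP-D3(BJ)/def2-SVP in the gas phase.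

From where else can the count start? The minimum at the reactant end of the path is a starting point of its own, and the saddle point stands at a 7.1 kcal/mol barrier above the minimum at the reactant end of the path, in electronic energy at ωB97M-V/def2-TZVP//B3LYP-D3(BJ)/def2-SVP in the gas phase.

Where does the step lead? The calculation arrives at the aminodiene `C=C(C)/C(=C\N(C)C)COC`.

The step has a reaction energy of -26.5 kcal/mol between the minima at the two ends of the path, in electronic energy at ωB97M-V/def2-TZVP//B3LYP-D3(BJ)/def2-SVP in the gas phase.

It shows a reaction energy of -23.5 kcal/mol between the minima at the two ends of the path, in electronic energy at B3LYP-D3(BJ)/def2-SVP in the gas phase.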